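Which groups sit on or next to the reacting atoms of `CCC(=O)[N-:2][N+:3](C)=[CH2:6].Br[C:5]#[CH:1]>>CCC(=O)[N:2]1[N:3](C)[CH2:6][C:5](Br)=[CH:1]1`?

As drawn, from left to right, this step is a 1,3-dipolar cycloaddition of an azomethine imine to an alkyne.

In the azomethine imine `[CH2:6]=[N+:3](C)[N-:2]C(=O)CC`, N2 carries the negative charge and a propanoyl group, attached through its carbonyl carbon. Its neighbour N3 carries the positive charge and a methyl group, and a double bond joins N3 to C6, a methylene end. In the alkyne `[CH:1]#[C:5]Br`, bromine sits on C5 and a hydrogen on C1.

What stands on the other side? The product `CCC(=O)[N:2]1[CH:1]=[C:5](Br)[CH2:6][N:3]1C` contains a five-membered ring. The ring runs from N2 through N3, C6, C5 and C1 back to N2.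

Which bonds are new, and which are gone? Two bonds form: C6-C5 and N2-C1. No drawn bond is gone. C6-N3 drops to a single bond. C5-C1, a triple bond in the alkyne, is a double bond in the product.

What has become of the charges and the alkyne carbons? Neither N2 nor N3 carries a formal charge in the product. C5 is now a ring alkene carbon bonded to bromine, C6 and C1, and C1 is one bonded to hydrogen, N2 and C5.

Each reaction energy is taken between the separate, relaxed molecules of the two sides; the comparison is of electronic energies in the gas phase; the geometries come from B3LYP-D3(BJ)/def2-SVP and stay the same at both levels.

The reaction energy of this step is -69.4 kcal/mol at B3LYP-D3(BJ)/def2-SVP, -68.3 kcal/mol at ωB97M-V/def2-TZVP: the reaction energy shifts by +1.1 kcal/mol.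

For this class (137 counted steps), the same change of level shifts the reaction energy by +1.7 kcal/mol in the median, by +0.7 kcal/mol to +2.8 kcal/mol in eight of ten; this step, one of those counted, lies inside that span.

With a further step of this class in hand, add 1.7 kcal/mol to the value at B3LYP-D3(BJ)/def2-SVP, and the result estimates its reaction energy at ωB97M-V/def2-TZVP; the margin is 1.1 kcal/mol (how far the span above reaches from its median); it is the shift's spread that the margin measures: how near either level comes to the true value is another matter.

This step by the rule: -69.4 kcal/mol plus 1.7 kcal/mol comes to -67.7 kcal/mol; the value computed at ωB97M-V/def2-TZVP is -68.3 kcal/mol, a gap of 0.6 kcal/mol, inside the margin.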